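`COC(=O)[C:2]1=[C:8](C2CC2)[N:3](C)[C:6](=[O:10])[C:5]1=[O:9]>>COC(=O)[C:2](/[C:8](C1CC1)=[N:3]/C)=[C:5]=[O:9].[C-:6]#[O+:10]`

`COC(=O)[C:2]1=[C:8](C(F)(F)F)[N:3](C)[C:6](=[O:10])[C:5]1=O>>COC(=O)[C:2](/[C:8](C(F)(F)F)=[N:3]/C)=[C:5]=O.[C-:6]#[O+:10]`

Read from left to right, both reactions drawn here are of one class: each is a loss of carbon monoxide from a pyrrole-2,3-dione to an imidoylketene.

The single change between the two structures is the group on C8: a cyclopropyl ring in the cyclopropyl member, a trifluoromethyl group in the trifluoromethyl member. Each reactant is built on a five-membered ring of one nitrogen and four carbons. In that ring, N3 carries a methyl group and is bonded to C8 and C6; C6 bears the carbonyl oxygen O10 and is bonded to C5, itself a ketone carbon; C2 carries a methyl ester group and is double-bonded to C8. In both reactions, N3-C6 and C6-C5 break. The ring opens, and C6 departs with O10. C6-O10 rises to a triple bond in the carbon monoxide released. N3-C8 rises to a double bond, C2-C8 drops to a single bond, and C5-C2 rises to a double bond. The varied group thus stands on an atom that remains bonded to the same neighbours while two of its bonds change order, and that atom is next to N3, one end of a breaking bond. The products are carbon monoxide and an open-chain imidoylketene: C5 and its oxygen form the ketene end on C2, which retains the methyl ester group, and C8 with its group is the carbon of an imine whose nitrogen N3 carries the methyl group.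

At 1.0 kcal/mol or less a gap counts as too close to call; a barrier means, for both members, the height above the reactant at its lowest located minimum; the level and the medium stay the same throughout: B3LYP-D3(BJ)/def2-SVP, in the gas phase; both kinds of energy are computed on one set of geometries, optimised at B3LYP-D3(BJ)/def2-SVP, with the harmonic frequencies from there; for the free energies every molecule counts as an ideal gas at 1 atm and 298.15 K. The cyclopropyl member comes to a barrier of 46.7 kcal/mol in electronic energy, the trifluoromethyl member to one of 43.3 kcal/mol; the gap is 3.4 kcal/mol, and the lower barrier is the trifluoromethyl member's. In free energy the barrier is 42.3 kcal/mol for the cyclopropyl member and 39.3 kcal/mol for the trifluoromethyl member; between the two lies a gap of 3.0 kcal/mol, the trifluoromethyl member being the lower. The change from electronic energy to free energy moves the cyclopropyl member's barrier by -4.4 kcal/mol and the trifluoromethyl member's by -4.0 kcal/mol; the gap between the two, counted as the trifluoromethyl member's barrier less the cyclopropyl member's, changes from -3.4 kcal/mol to -3.0 kcal/mol, by 0.4 kcal/mol. Taking the counted pairs of the class together, 218 pairs of 155 reactions, barriers move by 4.6 kcal/mol in the median, gaps by 0.3 kcal/mol, each taken without its sign; in eight of ten pairs the gap moves by 0.7 kcal/mol at most; 152 of the pairs have a gap that is called in electronic energy: in free energy the order is kept in 146 of these, turned round in none and too close to call in 6; this pair is one of those counted. As for a further pair of this class, the gap in electronic energy carries over to free energy as it is, within 0.7 kcal/mol in eight cases of ten; against a gap's 0.3 kcal/mol, a barrier's own median move is 4.6 kcal/mol: twice as much or more; these numbers leave aside how near the harmonic treatment comes to the truth. Here the gap moves by 0.4 kcal/mol, which is within the allowance of 0.7 kcal/mol; the trifluoromethyl member has the lower barrier in electronic energy and in free energy alike: the order holds.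

How often such an estimate holds was counted on some computed cases of the class; for further cases it may hold less often.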